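The bonds to be made and broken are read by their atom labels from the reaction as drawn: `C[C:5](C/[C:1](N)=[CH:7]\N)=[O:9]>>C[C@@:5]12C[C@:1]1(N)[C@H:7](N)[O:9]2`. A carbon-carbon bond forms, a carbon-oxygen bond forms, a carbon-carbon double bond becomes a single bond and a carbon-oxygen double bond becomes a single bond: this pattern the step shares with the other members of its class, steps that start from one molecule, all from a public data set, all recomputed alike. The sorting looks at the changing bonds and at which of them share an atom, at nothing beyond in the molecule; the members hold up to 9 non-hydrogen atoms.

The reactant is one open chain. A methyl group stands on the ketone carbon C5, which carries the double bond to O9. A methylene group links C5 to C1. C1 bears an amino group and is double-bonded to C7, and C7 bears another amino group and one hydrogen. The new bond C5-C1 joins the two carbons on either side of that methylene group. The new bond C7-O9 joins the other alkene carbon to the ketone oxygen. C1-C7 drops to a single bond, and C5-O9 drops to a single bond. At the saddle point C5, C1, C7 and O9 form a ring of four atoms. The product is a bicycle of two rings that share C5-C1: a three-membered carbon ring of C5, C1 and the methylene carbon, and a four-membered ring of C5, C1, C7 and O9. C5 now bears the methyl group and the ring oxygen, and C7 bears the ring oxygen beside its amino group and hydrogen.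

Gas phase, electronic energies, barriers from the minimum at the reactant end of the path; the geometries come from B3LYP-D3(BJ)/def2-SVP. This step's barrier is 64.4 kcal/mol at B3LYP-D3(BJ)/def2-SVP and 61.6 kcal/mol at ωB97M-V/def2-TZVP: it moves by -2.8 kcal/mol. For that change the class's median is -2.7 kcal/mol over 118 steps computed alike; eight of ten lie between -4.7 kcal/mol and -1.2 kcal/mol; this step lies inside that span. What carries over to a next step computed alike is the barrier at B3LYP-D3(BJ)/def2-SVP plus the class's median, with an allowance of 2.0 kcal/mol, as an estimate of the barrier at ωB97M-V/def2-TZVP: it held in eight of ten or more of these steps. Taken as it is, this step's barrier at B3LYP-D3(BJ)/def2-SVP misses the one at ωB97M-V/def2-TZVP by 2.8 kcal/mol; the sum with the median, 61.7 kcal/mol, is 0.1 kcal/mol off, within the allowance. This step is itself among the 118 steps counted.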